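A: What happens to this oxygen-bridged bicycle with its furyl group, and how do I carry its numbers over to a further step of the same kind?

B: Start from the drawing, `c1coc([C:4]2=[CH:7][C@H:9]3O[C@@H:2]2[CH:5]=[CH:1]3)c1>>[CH:1]#[CH:5].c1coc(-[c:4]2[cH:2]o[cH:9][cH:7]2)c1`: a furyl group, joined through the carbon next to its ring oxygen, sits on C4, and C4 is bonded to the bridgehead C2, one of the reacting atoms. The step drawn here, read from left to right, is a retro-Diels-Alder loss of an alkyne from a 7-oxanorbornadiene to a furan. The left side is one molecule, a bicycle whose bridgeheads C2 and C9 each carry one hydrogen and are linked by the bridging oxygen. Two carbon bridges span them as well. One is the double bond C4-C7, with the furyl group on C4 and one hydrogen on C7. The other is the double bond C1-C5, with one hydrogen on each carbon. The right side holds two molecules: acetylene, made of C1 and C5, and a furan ring of the oxygen, C2, C4, C7 and C9 with the furyl group on its C4. Two bonds break, C2-C5 and C9-C1. No new bond joins atoms that were apart. C2-C4 rises to a double bond, C7-C9 rises to a double bond, C4-C7 drops to a single bond, and C1-C5 becomes the triple bond of acetylene.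

A reaction energy is the difference between the separate, relaxed molecules of the two sides; the comparison is of electronic energies in the gas phase; one set of geometries, optimised at B3LYP-D3(BJ)/def2-SVP, serves both levels. This step's reaction energy reads 13.3 kcal/mol at M06-2X/def2-TZVP and 17.0 kcal/mol at ωB97M-V/def2-TZVP: a shift of +3.7 kcal/mol. Within the class, over 242 counted steps, shifts run from +3.7 kcal/mol to +5.5 kcal/mol in eight cases of ten, with a median of +4.5 kcal/mol; this step, one of those counted, lies at the lower end of that span. With a further step of this class in hand, add 4.5 kcal/mol to its reaction energy at M06-2X/def2-TZVP to estimate the one at ωB97M-V/def2-TZVP; the margin is 1.0 kcal/mol, as far as that span reaches from the median; the margin is on the shift between the two levels alone, not on how accurate either level is. For this step the rule yields 13.3 kcal/mol plus 4.5 kcal/mol, that is 17.8 kcal/mol; the value computed at ωB97M-V/def2-TZVP is 17.0 kcal/mol; the difference, 0.8 kcal/mol, is inside the margin.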